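Two bonds have to form in `Fc1ccc([C:2]#[N+:9][CH2-:8])cc1.CS[C:6]#[CH:4]>>CS[C:6]1=[CH:4][C:2](c2ccc(F)cc2)=[N:9][CH2:8]1`: C2-C4 and C8-C6. No bond is drawn as breaking, C2-N9 goes from a triple bond to a double bond, and C4-C6 goes from the triple bond of the alkyne to the double bond of the product. The new ring has five atoms.

We keep `[CH2-][N+]#Cc1ccc(F)cc1` fixed and change one group, the one on C6: methylthio in `[CH:4]#[C:6]SC`, ethyl in `[CH:4]#[C:6]CC`. That group sits directly on an atom that gains a bond, and C4, at the other end of the alkyne, carries hydrogen in both reactions.

Three questions go up on the board. How high is the barrier with each group? How long is each new bond at the transition state? What charge sits on C6 there?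

For the energies, what follows is electronic energy at ωB97M-V/def2-TZVP on geometries from B3LYP-D3(BJ)/def2-SVP in the gas phase, with each barrier counted from the separated molecules, wherever nothing else is named. In the calculation, going from the ethyl member to the methylthio member lowers the barrier in electronic energy above the separated molecules at ωB97M-V/def2-TZVP//B3LYP-D3(BJ)/def2-SVP in the gas phase by 4.4 kcal/mol, from 9.9 kcal/mol to 5.5 kcal/mol.

Now we go to the two saddle points, and a word on terms comes with them: the charges are IAO charges and the bond orders are of Wiberg's kind, in the IAO basis, at B3LYP-D3(BJ)/def2-SVP. We begin at C6, where the group stands, and ask how long C8-C6 is in each member. C8-C6 at the transition state of the ethyl member, 2.49 Å, is shorter than that bond at the transition state of the methylthio member, 2.65 Å. Then we take C2-C4, the bond between C2 and the carbon that bears hydrogen. C2-C4 at the transition state of the ethyl member, 2.46 Å, is longer than that bond at the transition state of the methylthio member, 2.39 Å.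

Inside each member, how do the two bonds stand to each other? For the methylthio member, C8-C6 at the transition state of the methylthio member, 2.65 Å, is longer than C2-C4, 2.39 Å. For the ethyl member, C8-C6 and C2-C4 are about equally far along at the transition state of the ethyl member. On the path as a whole, the transition state is early in both members.

Next comes the atom that carries the group. The charge on C6 at the transition state of the methylthio member, -0.25 e, is more negative than that at the transition state of the ethyl member, -0.07 e. On the other reacting carbons, the two members are about the same in the charge on C2, the charge on C8 and the charge on C4, all at the transition state.

Where does each step end? For the two products, the reaction energy in electronic energy between the separate, relaxed molecules of the two sides at ωB97M-V/def2-TZVP//B3LYP-D3(BJ)/def2-SVP in the gas phase for the ethyl member, -96.1 kcal/mol, is higher than that for the methylthio member, -99.5 kcal/mol.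

Does the barrier go along with the C8-C6 distance at the transition state?

In this pair the lower barrier in electronic energy above the separated molecules at ωB97M-V/def2-TZVP//B3LYP-D3(BJ)/def2-SVP in the gas phase goes with the longer C8-C6 distance at the transition state.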